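`FC(F)(F)[C:4]([CH2:6][CH2:3][C:5](c1ccccc1)=[CH2:7])=[CH2:2]`

Before anything is computed, what does the drawing settle? In `C=C(CCC(=C)C(F)(F)F)c1ccccc1` the trifluoromethyl group sits on C4 and the phenyl group sits on C5. C4 is double-bonded to C2 and singly bonded to C6. C5 is double-bonded to C7 and singly bonded to C3. C3 and C6 are the two methylene carbons of the chain that joins C4 to C5, and C2 and C7 are the two methylene ends. Neither group stands on an atom of the bond that forms or of the bond that breaks; each stands next to those atoms. The labelled reaction is `FC(F)(F)[C:4]([CH2:6][CH2:3][C:5](c1ccccc1)=[CH2:7])=[CH2:2]>>FC(F)(F)[C:4](=[CH2:6])[CH2:2][CH2:7][C:5](c1ccccc1)=[CH2:3]`.

What has to change? C7-C2 forms and C3-C6 breaks. C5-C3 and C6-C4 rise to double bonds, while C7-C5 and C4-C2 drop to single bonds. Written without labels, the product is `C=C(CCC(=C)C(F)(F)F)c1ccccc1`, the same molecule as the reactant.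

Where, then, is the fork? Both paths change this one list of bonds, and on both the reacting atoms form a ring of six atoms at the transition state. One path goes by the name chair, the other by the name boat.

From the structures alone, what could separate two such shapes? The forecaster reasoned that the boat would set the two allyl-like halves face to face. It expected close contact between the hydrogens on C2 and C7, and it expected eclipsing at C3 and C6. The forecaster thought that the phenyl and trifluoromethyl groups would act on both shapes to a comparable degree. Neither group would rescue the boat, and the flexible chain should have no bridge to enforce one. The forecaster expected that the chair path would have the lower barrier. It expected the usual margin for an unconstrained hexadiene and guessed one figure for that gap.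

Energies are needed now, and their terms come first: what follows is electronic energy at ωB97M-V/def2-TZVP on geometries from B3LYP-D3(BJ)/def2-SVP in the gas phase wherever nothing else is named, with each barrier counted from the reactant at its lowest located minimum. The blind forecast that the chair path would have the lower barrier holds: the barrier in electronic energy above the reactant at its lowest located minimum at ωB97M-V/def2-TZVP//B3LYP-D3(BJ)/def2-SVP in the gas phase on the boat path, 45.0 kcal/mol, is higher than that on the chair path, 33.6 kcal/mol.

Next, the size of the separation. The blind forecast of 7.0 kcal/mol for the gap by which the chair path would lie below the other, both barriers taken in electronic energy above the reactant at its lowest located minimum at ωB97M-V/def2-TZVP//B3LYP-D3(BJ)/def2-SVP in the gas phase, came out 4.4 kcal/mol too small.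

What, then, is the separation itself? The barrier in electronic energy above the reactant at its lowest located minimum at ωB97M-V/def2-TZVP//B3LYP-D3(BJ)/def2-SVP in the gas phase of the chair path lies 11.4 kcal/mol below that of the boat path, and the chair path is favoured over the boat path, of the paths computed.

Do the end points of the two paths differ? The reaction energy in electronic energy between the separate, relaxed molecules of the two sides at ωB97M-V/def2-TZVP//B3LYP-D3(BJ)/def2-SVP in the gas phase on the boat path, 0.0 kcal/mol, and that on the chair path, 0.0 kcal/mol, are about the same.

Now the transition states themselves, whose description needs its own terms: bond orders are Wiberg bond orders in the IAO basis and charges are IAO charges, at B3LYP-D3(BJ)/def2-SVP. Where does each saddle point sit along its path? The transition state is central in both paths.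

How far have the forming and breaking bonds come on average, and what charges stand on C7, C3 and C6? The two paths are about the same in the mean share of their change in bond order that the two forming and breaking bonds have made, the charge on C7, the charge on C3 and the charge on C6, all at the transition state.

Do the two bonds keep pace with each other on each path? The synchronicity at the chair transition state, 0.53, is smaller than that at the boat transition state, 0.94.

Which bond has come further at the chair saddle point? At the chair transition state, C7-C2 is further along than C3-C6.

One methylene carbon remains to be checked, C2. The charge on C2 at the chair transition state, -0.23 e, is more positive than that at the boat transition state, -0.26 e.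

One more question concerns the method: what do the two barriers come to at the level used for the geometries? The barrier in electronic energy above the reactant at its lowest located minimum at B3LYP-D3(BJ)/def2-SVP in the gas phase on the chair path, 26.4 kcal/mol, is lower than that on the boat path, 38.6 kcal/mol.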